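The forecaster reasoned from its first look at `F/[CH:2]=[CH:4]/[CH:1]=[CH2:3].CC[C:5](C=O)=[CH2:8]>>CC[C@:5]1(C=O)[CH2:3][CH:1]=[CH:4][C@@H:2](F)[CH2:8]1` that C5 would be the hard end of the new ring. The step drawn here, read from left to right, is a Diels-Alder reaction. Partner A is `[CH2:3]=[CH:1]/[CH:4]=[CH:2]/F`, which bears C1, C2, C3 and C4, and partner B is `[CH2:8]=[C:5](C=O)CC`, which bears C5 and C8.

Reading the drawing is the easy part. C5 carries the ethyl group and the formyl group, C8 is a bare methylene, C3 is the unsubstituted end of the four-carbon chain and C2 is the end with the fluorine. C3-C5 and C2-C8 are the two bonds that form, and the ring that closes has six members: C5, C3, C1, C4, C2 and C8. C1-C4 rises to a double bond, while C3-C1 and C4-C2 each drop to a single bond. C5-C8 drops to a single bond as well. In the product C5 has four carbon neighbours and C2 holds the fluorine.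

The forecaster reasoned that the formyl group would make C8 the electron-poor end of its double bond, so partner A should attack there first. The forecaster expected C2-C8 to be fairly well advanced at the transition state. The forecaster expected C3-C5 to stay much longer because the ethyl and formyl groups on C5 would get in the way. The forecaster judged the pairing of the fluorine-bearing end with the methylene to be a poor match. For the height of the climb, the forecaster assumed a plain baseline for a simple diene with an enal. The forecaster thought the fluorine on C2 would be a weak perturbation. The forecaster reasoned that the ethyl group on C5 would add to that baseline, and that the mismatched orientation would add a little more. The forecaster concluded that the transition state would be central because one bond would be partly formed and the other barely begun.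

Now the calculation. The path has a single stage. The optimised transition state has a C2-C8 distance of 2.07 Å at the transition state; the forecast of 2.12 Å for C2-C8 came out 0.05 Å too long, which counts as a hit. Once the ring is closed, the path ends at a C2-C8 distance of 1.53 Å at the product end of the path. The other new bond stands at a C3-C5 distance of 2.53 Å at the transition state. The forecast of 2.62 Å for C3-C5 came out 0.09 Å too long, which counts as a hit. In the finished ring it reaches a C3-C5 distance of 1.56 Å at the product end of the path.

Distances leave open how much bonding has been done at that point, and bond orders speak to it. Bond orders are Wiberg bond orders in the IAO basis, at B3LYP-D3(BJ)/def2-SVP. The new bonds show C2-C8 with a bond order of 0.44 at the transition state and C3-C5 with a bond order of 0.22. The chain of partner A has C1-C4 with a bond order of 1.36, C3-C1 with a bond order of 1.57 and C4-C2 with a bond order of 1.40. The double bond of partner B comes in at C5-C8 with a bond order of 1.43. C2-C8 has made 44% of its change in bond order, and C3-C5 has made 23% of its change in bond order. The two forming bonds have made 33% of their change in bond order on average. The blind forecast that the transition state would be central does not hold: this is an early transition state.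

Now for the energy of the step: here the level is ωB97M-V/def2-TZVP//B3LYP-D3(BJ)/def2-SVP in the gas phase, energies are told in electronic energy with zero-point energy and a barrier is measured from the separated molecules, save where something else is named. Closing the ring gives a reaction energy that comes to -38.7 kcal/mol in electronic energy with zero-point energy between the separate, relaxed molecules of the two sides at ωB97M-V/def2-TZVP//B3LYP-D3(BJ)/def2-SVP in the gas phase. Among the frontier orbitals of the two partners, the gap from the HOMO of partner A to the LUMO of partner B at B3LYP-D3(BJ)/def2-SVP, 4.6 eV, is smaller than the gap from the HOMO of partner B to the LUMO of partner A at B3LYP-D3(BJ)/def2-SVP, 6.1 eV. The price of getting both molecules into shape comes next: the electronic distortion energy of partner B at B3LYP-D3(BJ)/def2-SVP in the gas phase, 12.1 kcal/mol, is smaller than that of partner A, 18.6 kcal/mol. Against that price stands an electronic interaction energy of -18.2 kcal/mol between the two distorted partners at the transition state at B3LYP-D3(BJ)/def2-SVP in the gas phase. The 18.6 kcal/mol of electronic energy to distort partner A, the 12.1 kcal/mol of electronic energy to distort partner B and the electronic interaction energy of -18.2 kcal/mol between them add up to the barrier of 12.5 kcal/mol in electronic energy above the separated molecules at B3LYP-D3(BJ)/def2-SVP in the gas phase. For the height of the step the calculation arrives at a barrier that comes to 21.0 kcal/mol in electronic energy with zero-point energy above the separated molecules at ωB97M-V/def2-TZVP//B3LYP-D3(BJ)/def2-SVP in the gas phase. The blind forecast of 23.0 kcal/mol for the barrier in electronic energy with zero-point energy above the separated molecules at ωB97M-V/def2-TZVP//B3LYP-D3(BJ)/def2-SVP in the gas phase came out 2.0 kcal/mol too high, which counts as a hit.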